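Two bonds have to break in `Cl[C:5]1=[C:8](c2ccncc2)[CH2:4][C:1](=[O:2])[CH2:9]1>>[O+:2]#[C-:1].Cl[C:5](=[CH2:9])[C:8](c1ccncc1)=[CH2:4]`: C9-C1 and C4-C1. The product side shows no new link between atoms that were apart. What is made instead is bond order between atoms already joined: C9-C5 rises to a double bond, C8-C4 rises to a double bond, and C1-O2 goes from the double bond of a ketone to the triple bond of carbon monoxide. C5-C8 drops to a single bond.

Now the starting material, `[O:2]=[C:1]1[CH2:9][C:5](Cl)=[C:8](c2ccncc2)[CH2:4]1`. It is a five-membered ring of carbon atoms. C1 is the ketone carbon and carries O2. Its two ring neighbours, C4 and C9, are methylene groups. The remaining two ring atoms, C5 and C8, are joined by the ring's carbon-carbon double bond. C5 carries the chlorine, and C8 carries a six-membered ring with one nitrogen atom, attached through the carbon opposite that nitrogen. C9 is bonded to C5, and C4 is bonded to C8.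

Now the bookkeeping. One molecule goes in and two come out. C1 and O2 leave the ring as `[C-:1]#[O+:2]`, drawn with a formal negative charge on C1 and a formal positive charge on O2. The four carbons that remain, C9, C5, C8 and C4, make an open chain, the diene `[CH2:9]=[C:5](Cl)[C:8](=[CH2:4])c1ccncc1`. Its two methylene ends are C9 and C4, and a single bond joins C5 and C8 in the middle of the chain. The chlorine stays on C5 and the nitrogen-bearing ring stays on C8, and the bonds inside that ring do not change.

How much energy does it take to reach the saddle point between this ring and the diene with carbon monoxide?

No structure was relaxed in a solvent: each number there rests on single points at the gas-phase geometries and is set against the gas phase; energies are electronic, at B3LYP-D3(BJ)/def2-SVP, the barrier counted from the minimum at the reactant end of the path; 0.5 kcal/mol or less counts as about the same. The calculation gives this ring-opening step a barrier of 56.2 kcal/mol in the gas phase. For acetonitrile, the conductor-like model raises the barrier by 1.7 kcal/mol; SMD raises it by 3.8 kcal/mol. For toluene, the conductor-like model raises the barrier by 1.0 kcal/mol; SMD raises it by 3.1 kcal/mol. Of the two solvents in the conductor-like model, acetonitrile gives the higher barrier, by 0.7 kcal/mol. Charges are IAO charges. The labelled atoms are the ring carbons C1, C4, C5, C8 and C9 and the ketone oxygen O2, and the bonds that change at them are C9-C1 and C4-C1, which break, C9-C5, C8-C4 and C1-O2, which gain bond order, and C5-C8, which drops to a single bond. At the transition state the labelled atoms bear 0.42 e less charge, signs aside, than at the reactant end of the path. Take 100 steps computed alike whose labelled atoms bear over 0.10 e less charge, signs aside, at the transition state: acetonitrile in the conductor-like model lowers the barrier in 31 of them, leaves it about the same in 37 and raises it in 32; this step is among the 32 with the higher barrier; in SMD acetonitrile raises this step's barrier.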